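Question: for the reaction `O[CH3:9].C/[C:1]([N:7]=[CH2:5])=[CH:6]\N>>C/[C:1](=[N:7]/[CH2:5][CH2:9]O)[CH2:6]N`, how high is the barrier, and how long are the three forming and breaking bonds C6-H9, C9-C5 and C9-H9 at the transition state? The convention for the answer is this: barriers are counted from the separate reactants, each as the data set optimised it on its own; unless something else is named they are given in electronic energy, in the gas phase, at B3LYP-D3/TZVP. The energies are the RGD1 data set's own, at B3LYP-D3/TZVP; the set assigned the saddle point to this reaction with a trained classifier and reports no path followed from it at a DFT level; bond orders and charges are ours, at B3LYP-D3(BJ)/def2-SVP on the data set's geometries.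

The solution begins with the drawn structures. The reactants are methanol, `O[CH3:9]`, and an azadiene, `C/[C:1]([N:7]=[CH2:5])=[CH:6]\N`. In the azadiene the methylene carbon C5 is doubly bonded to N7, N7 is singly bonded to C1, and C1 is doubly bonded to C6, which bears the amino group. In the single product, `C/[C:1](=[N:7]/[CH2:5][CH2:9]O)[CH2:6]N`, the carbinol carbon C9 is bonded to C5, and the former H9 sits on C6.

Which bonds change? Two bonds form, C9-C5 and C6-H9. One bond breaks, C9-H9. Within the azadiene, C5-N7 drops to a single bond, C1-N7 rises to a double bond, and C6-C1 drops to a single bond. The atoms C9, H9, C6, C1, N7 and C5 close a ring of six at the transition state.

How long are the three bonds in that ring? The calculation gives C6-H9 at 1.26 Å and C9-C5 at 2.50 Å and C9-H9 at 1.58 Å at the transition state.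

How far has each of them come? A word on the measure: bond orders are Wiberg bond orders in the IAO basis and charges are IAO charges, at B3LYP-D3(BJ)/def2-SVP on the data set's geometries. On the two bonds to the hydrogen, C9-H9 has made 66% of its change in bond order at the transition state, and C6-H9 has made 63% of its change in bond order. For the carbon-carbon bond, C9-C5 has made 35% of its change in bond order. Comparing the two new bonds, at the transition state, C6-H9 is further along than C9-C5. Comparing the two bonds of H9, at the transition state, C9-H9 and C6-H9 are about equally far along.

How evenly do the bonds change as a set, and where does the saddle point lie between the two sides? The calculation gives a synchronicity of 0.82 at the transition state. On the average, the three forming and breaking bonds have made 55% of their change in bond order on average at the transition state, and this is a central transition state.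

Does H9 carry charge in the ring? The calculation puts 0.12 e on H9 at the transition state, with -0.14 e on C9 and -0.12 e on C6.

How high is the climb? The calculation gives a barrier of 46.4 kcal/mol in electronic energy at B3LYP-D3/TZVP in the gas phase (above the separate reactants, each as the data set optimised it on its own). What does the exchange of bonds give back? The calculation finds a reaction energy of -21.6 kcal/mol in electronic energy at B3LYP-D3/TZVP in the gas phase (between the molecules of the two sides, each as the data set optimised it on its own). For the way back the calculation gives a reverse barrier of 68.0 kcal/mol in electronic energy at B3LYP-D3/TZVP in the gas phase (above the product as the data set optimised it on its own).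

The answer: a barrier of 46.4 kcal/mol in electronic energy at B3LYP-D3/TZVP in the gas phase (above the separate reactants, each as the data set optimised it on its own); C6-H9 at 1.26 Å and C9-C5 at 2.50 Å and C9-H9 at 1.58 Å at the transition state.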